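Here is a step, `C[CH:8](C)[CH:4](N)[N:5]=[O:1]>>C[CH:8](C)/[N+:5]([O-:1])=[CH:4]/N`: how far does its barrier depend on the kind of calculation, and what do I allow for on a next step like it?

C8-N5 has to be made and C4-C8 has to be broken, with the isopropyl group passing from C4 to N5. What changes in this step is this: a carbon-nitrogen bond forms, a carbon-carbon bond breaks, a carbon-nitrogen single bond becomes a double bond and a nitrogen-oxygen double bond becomes a single bond; the class of this step holds steps that start from one molecule, taken from a public data set and computed anew, that share one pattern of such changes with it. Of a structure only the changing bonds, and which of them have an atom in common, decide on membership; 9 non-hydrogen atoms is the largest member's size.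

Let us read the drawing. The reactant is a small open-chain nitroso compound. C4 carries four things: the amino group, one hydrogen, the nitroso nitrogen N5 and C8. C8 is the central carbon of the isopropyl group, with two methyl groups and a hydrogen of its own. N5 is bonded to C4 and doubly bonded to O1, and it bears no formal charge. In the step, C4-N5 rises to a double bond and N5-O1 drops to a single bond. The product is a nitrone: N5 now bears the isopropyl group and a formal positive charge, O1 bears a formal negative charge, and C4 is left with no carbon substituent. At the saddle point, three of the four labelled atoms form a ring and the other one lies outside it.

Geometries from B3LYP-D3(BJ)/def2-SVP; on them electronic energies in the gas phase, barriers from the minimum at the reactant end of the path. At B3LYP-D3(BJ)/def2-SVP this step's barrier is 31.4 kcal/mol, at ωB97M-V/def2-TZVP 37.7 kcal/mol: a move by +6.3 kcal/mol. Over 33 steps of the class, computed alike, that change has a median of +4.0 kcal/mol; its middle eight tenths run from +2.6 kcal/mol to +5.7 kcal/mol: this step lies over the upper end of that span. What carries over to a next step computed alike is the barrier at B3LYP-D3(BJ)/def2-SVP plus the class's median, with an allowance of 1.7 kcal/mol, as an estimate of the barrier at ωB97M-V/def2-TZVP: in the class itself that held for eight of ten or more of the steps. With nothing added this step's barriers at B3LYP-D3(BJ)/def2-SVP and at ωB97M-V/def2-TZVP lie 6.3 kcal/mol apart; adding the median gives 35.4 kcal/mol and leaves 2.3 kcal/mol: outside the allowance. This step is one of the 33 steps counted.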